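Start with the two ends of this chain, and with what is bonded to each of them: `N#Cc1cccc([C:2](=[O:8])[N-:1][N+:4]#[C:7]c2ccccc2)c1>>N#Cc1cccc(-[c:2]2[o:8][c:7](-c3ccccc3)[n:4][n:1]2)c1`.

The step drawn here, read from left to right, is a ring closure of an N-acyl nitrile imine to a 1,3,4-oxadiazole.

What sits at the reacting atoms, then? At one end stands C7, which carries a phenyl group and is bonded to N4 by a triple bond as drawn. At the other end stands O8, the carbonyl oxygen, double-bonded to C2. And what does C2 carry? A phenyl ring with a cyano group meta to the point of attachment, and beside that ring it is bonded to N1. No hydrogen stands on C2, N1, N4, C7 or O8.

Where are the formal charges? N1 bears the negative charge and its neighbour N4 bears the positive one, and these two nitrogens link C2 to C7.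

Which bond is new? One bond forms, C7-O8, and it joins the carbonyl oxygen to the carbon that bears the phenyl group. That closes a five-membered ring, which runs through C2, O8, C7, N4 and N1. What happens to the bonds already present? C2-O8 drops to a single bond. N1-C2 rises to a double bond. C7-N4, triple in the reactant, is drawn double in the product. The product carries no formal charge on any atom.

Every barrier here is an electronic energy at B3LYP-D3(BJ)/def2-SVP; every barrier is taken from the reactant at its lowest located minimum; no structure was relaxed in a solvent model: each such model acts on the gas-phase geometries as they are. From the gas phase to a conductor-like polarizable continuum model of acetonitrile this step's barrier goes from 6.9 kcal/mol to 8.5 kcal/mol, a shift of +1.6 kcal/mol with the change of medium. With 134 steps of this class counted, the median shift of the barrier is +1.5 kcal/mol; eight of ten lie between +0.6 kcal/mol and +1.9 kcal/mol; this step belongs to those counted and lies within that span. If a further step of this class is in question, add 1.5 kcal/mol to the value in the gas phase, and the result estimates that step's barrier in the conductor-like model of acetonitrile; the margin on that is 0.9 kcal/mol, the span's greatest distance from the median; the margin is as wide as the shift scatters in the class and says nothing of a model's accuracy; more than half of the median shift is margin here (0.9 kcal/mol of 1.5 kcal/mol): the direction carries to a further step, the size much less so. For the step at hand, 6.9 kcal/mol plus 1.5 kcal/mol gives 8.4 kcal/mol, beside 8.5 kcal/mol computed in the conductor-like model of acetonitrile, and that leaves 0.1 kcal/mol, inside the margin; with nothing added the gap would be 1.6 kcal/mol.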